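`C[C:10]([CH3:7])=[C:9](C)[N-:8][N+:3]#[C:1]c1cccc([N+](=O)[O-])c1`

Look at the bonds H7-C1 and H7-C7 in `C[C:10]([CH3:7])=[C:9](C)[N-:8][N+:3]#[C:1]c1cccc([N+](=O)[O-])c1>>C[C:10](=[CH2:7])/[C:9](C)=[N:8]\[N:3]=[CH:1]\c1cccc([N+](=O)[O-])c1`: which one do you make, and which one do you break? H7-C1 is the new bond, and H7-C7 is lost. As drawn, from left to right, this step is a [1,6] shift of hydrogen from a methyl group, cis to the dipole on the far carbon of the vinyl group, to the nitrile carbon of an N-vinyl nitrile imine, giving an azine. This shift is one of two rival steps of this nitrile imine, and this calculation does not show it to beat the other, ring closure to a 4H-pyrazole.

What do you have on the left? You have a neutral molecule with two formal charges in its chain: N8 carries the negative charge, N3 carries the positive one, and N3-C1 is drawn as a triple bond. N8 stands on C9, and C10-C9 is drawn as a double bond. Where does the hydrogen start? It starts on C7, a methyl carbon attached to C10, with H7 as one of its three hydrogens. Where does it end? It ends on C1, which carries a phenyl ring with a nitro group at the meta position and holds no hydrogen on the left. Count the chain from the one carbon to the other: C7, C10, C9, N8, N3 and C1 make six atoms, and that count gives the shift its numbers.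

And what do you have on the right? You have a neutral azine with no formal charges in its chain. C7 is a methylene end, and C7-C10 rises to a double bond. C10-C9 drops to a single bond. C9-N8 rises to a double bond. N3-C1 is drawn double, and C1 holds the former H7 beside its ring. N8-N3 joins the two carbon-nitrogen double bonds of the azine.

Both reaction energies are differences between the reactant and the product, each at its lowest located minimum, product side less reactant side; geometries, harmonic frequencies and energies are all computed at B3LYP-D3(BJ)/def2-SVP in the gas phase; in this class one molecule becomes another. In electronic energy the reaction energy is -21.9 kcal/mol, with zero-point energy -21.3 kcal/mol: this step's correction comes to +0.6 kcal/mol. Zero-point energy is what vibrations hold even at absolute zero, and the correction is its change from the reactant side to the product side; no molecule is gained or lost here, so the correction reflects stiffer or softer vibrations, not more or fewer of them. Whatever the class, over 17,607 computed steps in which one molecule becomes another, the largest with 26 non-hydrogen atoms, the median of the corrections is 0.0 kcal/mol and four in five fall between -0.9 kcal/mol and +1.9 kcal/mol; a step of an unknown class can go by the rule by the count of molecules: its electronic reaction energy alone, with a margin of 1.9 kcal/mol. The 99 steps counted for this class have their median correction at +0.7 kcal/mol, and four in five of the corrections lie between +0.3 kcal/mol and +1.0 kcal/mol; this step's own correction lies inside that range. The class's rule gives a further step's reaction energy with zero-point energy as its electronic reaction energy plus 0.7 kcal/mol, and its margin is 0.4 kcal/mol (how far that range reaches from its median: at least four in five of the counted steps stay within that margin); it is the correction's spread that the margin measures: how accurate the reaction energy is at this level is another matter; the class's margin, 0.4 kcal/mol, is more than half of its median correction's 0.7 kcal/mol: the class's rule tells the sign of the correction rather than its size. Here the rule by the count of molecules leaves -21.9 kcal/mol as it stands, and the calculation gives -21.3 kcal/mol: a gap of 0.6 kcal/mol, inside that rule's margin of 1.9 kcal/mol. The class's rule on this step: -21.9 kcal/mol plus 0.7 kcal/mol gives -21.2 kcal/mol, which lies 0.1 kcal/mol from the computed -21.3 kcal/mol, inside the class's margin of 0.4 kcal/mol; here the class's rule comes nearer. This step's electronic reaction energy is better taken from ωB97M-V/def2-TZVP, which on the same geometries gives -31.3 kcal/mol.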